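A: The forecaster could see the structures, the bonds that change, the level and the medium; it could see no number of the calculation. As drawn, the reaction is `O(CC(C)(C)[C:9]([O-:5])=O)c1ccc(-n2nc3cc(C)ccc3n2)cc1.C[CH2:2][Br:4]>>[CH2:2](C)[O:5][C:9](C(C)(C)COc1ccc(-n2nc3cc(C)ccc3n2)cc1)=O.[Br-:4]`.

B: What can be read off those structures?

A: The substrate ends in a carboxylate, with O5 on C9 and the negative charge on O5. Its other end is a methyl-bearing benzotriazole, joined through nitrogen to a benzene ring that holds the ether oxygen. The bromoethane has Br4 on C2, and C2 bears a methyl group. In the product O5 is bonded to both C9 and C2, an ethyl ester, and Br4 is bromide. O5-C2 forms and C2-Br4 breaks.

The change drawn is a halide displacement at carbon by a carboxylate.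

B: How did the forecaster get from there to a barrier?

A: It reasoned that a bare carboxylate would be a strong nucleophile. It thought the distant ether and ring parts would have only a small effect. The forecaster expected ion-dipole attraction to put the electronic energy of the saddle point near the separated reactants. It reasoned that delocalised charge would raise the intrinsic barrier, and that the methyl group on C2 would hinder the attack somewhat. It expected a free-energy cost for combining two species into one structure, and that cost should sit on top.

B: And the two changing bonds at the saddle point?

A: The forecaster expected a somewhat early saddle point, since it assumed an exergonic step. It reasoned that C2-Br4 would have to stretch there even with bromide as a good leaving group. O5-C2 should remain some distance from its final length.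

B: What kind of calculation supplies the numbers?

A: Energies and coordinates were computed with OrbMol v2, a neural network potential. Barriers start from the separated molecules, in gas-phase free energy (Grimme's treatment of low modes, at 298 K and 1 atm), unless noted.

B: What is the barrier, then?

A: The calculation arrives at a 15.0 kcal/mol barrier. The blind guess of 12.0 kcal/mol for the barrier lay 3.0 kcal/mol too low. For the step as a whole there is a reaction energy that comes to -4.7 kcal/mol between the isolated, relaxed molecules of both sides. The path began from a single initial conformer.

B: What does the saddle point look like?

A: Bond orders (Wiberg) and charges are those of GFN2-xTB. The two drawn bonds show O5-C2 with a bond order of 0.30 in the transition state and C2-Br4 with a bond order of 0.53. On the carboxylate side stands C9-O5 with a bond order of 1.39. The three reacting atoms span an angle O5-C2-Br4 of 163° at the transition state.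

B: Where does the charge stand?

A: The substrate has given up charge at the transition state, and the bromoethane has taken up charge at the transition state.

B: Now the lengths, with the carbon-bromine bond.

A: The bromoethane shows C2-Br4 of length 1.98 Å at the path's start, set beside C2-Br4 at 2.46 Å in the transition state. The guess of 2.35 Å for C2-Br4 turned out 0.11 Å too short.

B: And the carbon-oxygen bond?

A: The ester has O5-C2 measuring 1.46 Å at the end of the path, alongside an O5-C2 distance of 2.06 Å in the transition structure. The guess of 2.02 Å for O5-C2 came out 0.04 Å too short. The potential imitates ωB97M-V in def2-TZVPD.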